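Student: How does the allyl group in this ether get from oxygen onto the ring carbon, and which bond goes when?

Begin with what is drawn. The reactant is `C=CCOc1ccccc1C(F)F`, with labels `FC(F)[c:11]1[c:12]([O:9][CH2:5][CH:4]=[CH2:1])[cH:3]c[cH:2][cH:7]1`. A benzene ring carries an allyloxy group on C12 and a difluoromethyl group on the neighbouring carbon, C11. The ether oxygen O9 is joined to the methylene carbon C5, C5 is joined to C4, and C4 carries a double bond to the terminal carbon C1. In the product, `[CH2:5]=[CH:4][CH2:1][C@:11]1(C(F)F)[CH:7]=[CH:2]C=[CH:3][C:12]1=[O:9]`, the allyl group sits on C11 beside the difluoromethyl group, and O9 belongs to a carbonyl group on C12. Reading the two drawings side by side, C11-C1 forms and O9-C5 breaks. C12-O9 rises to a double bond, C5-C4 rises to a double bond, and C4-C1 drops to a single bond. The atoms O9, C12, C11, C1, C4 and C5 make up a ring of six at the transition state, and its shape here is a boat.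

What would one say from the structures alone? A forecaster who had seen no number reasoned that the benzene ring must give up its stabilisation and that C11 becomes a quaternary carbon. It reasoned that the difluoromethyl group would make C11 a poorer partner for the allyl end, and that the boat shape should cost something beyond a chair. The forecaster therefore expected a barrier above that of a simple allyl vinyl ether. On the sequence, the forecaster argued that cutting the bond to oxygen frees a delocalised allyl fragment, while the new carbon-carbon bond should cost the ring its stabilisation. The forecaster expected the position of the transition state to be central. It pictured one transition state with both bond changes in one continuous stage.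

Now walk along the path. Two conventions are needed. For energies, unless something else is named, an energy here is an electronic energy at B3LYP-D3(BJ)/def2-SVP in the gas phase, and a barrier is counted from the minimum at the reactant end of the path. For the bonds, the bond orders are of Wiberg's kind, in the IAO basis and the charges are IAO charges.

Look at the ether linkage and at the gap between the allyl end and the ring on the way up: at 26% of the stretch of the path in which the bonds change the electronic energy at B3LYP-D3(BJ)/def2-SVP in the gas phase is 29.7 kcal/mol above the minimum at the reactant end of the path, with C11-C1 at 2.58 Å (bond order 0.10), O9-C5 at 1.91 Å (0.55). Next, where does the summit lie? The transition state comes at 53% of the stretch of the path in which the bonds change. The top of the climb is a barrier of 35.4 kcal/mol in electronic energy above the minimum at the reactant end of the path at B3LYP-D3(BJ)/def2-SVP in the gas phase. On the same geometries the second method gives a barrier of 42.7 kcal/mol in electronic energy above the minimum at the reactant end of the path at ωB97M-V/def2-TZVP//B3LYP-D3(BJ)/def2-SVP in the gas phase. Regarding that height, the blind forecast of 36.0 kcal/mol for the barrier in electronic energy above the minimum at the reactant end of the path at B3LYP-D3(BJ)/def2-SVP in the gas phase came out 0.6 kcal/mol too high, which counts as a hit. The blind forecast that the transition state would be central holds: judged by how far the bond changes have come, the transition state is central.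

Beyond the summit, watch the same two contacts again on the way toward the dienone: at 75% of the stretch of the path in which the bonds change the electronic energy at B3LYP-D3(BJ)/def2-SVP in the gas phase is 31.9 kcal/mol above the minimum at the reactant end of the path, with C11-C1 at 2.04 Å (bond order 0.59), O9-C5 at 2.46 Å (0.08).

Do the two bonds move as a pair or in turn? O9-C5 reaches half of its change at 33% of the stretch of the path in which the bonds change, and C11-C1 reaches half of its change at 65% of that stretch. As for the sequence, the blind forecast that O9-C5 would change before C11-C1 along the path holds: along the path O9-C5 changes before C11-C1. That leaves the question whether the path pauses anywhere between the two changes: the forecast that the path would run in one stage holds: along the path the bonds change in one stage.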